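`C/[N+:2]([CH2-:7])=[CH:3]\C#N.C1CC1[CH:5]=[CH2:1]`

Two carbon-carbon bonds have to be made here: C3-C1 forms and C7-C5 forms. No bond is broken outright. The partners are the ylide `C/[N+:2]([CH2-:7])=[CH:3]\C#N` and the alkene `C1CC1[CH:5]=[CH2:1]`, and the ring they build is `C[N:2]1[CH2:7][C@H:5](C2CC2)[CH2:1][C@@H:3]1C#N`.

Reading the drawings is simple enough. In the ylide, N2 carries the formal positive charge and a methyl group. On one side of N2 stands C7, a methylene end drawn with the negative charge. On the other side stands C3, which bears the cyano group. In the alkene, C1 is the unsubstituted methylene end and C5 carries the cyclopropyl ring. C3 joins C1 and C7 joins C5, so a five-membered ring closes, with N2 in it, the cyano group on C3 and the cyclopropyl group on C5. The double bonds C1-C5 and N2-C3 each drop to a single bond in the product. The calculation follows the endo shape of the transition state.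

What is open? How do the two forming bonds stand at the start of the stretch in which the bonds change, and what is the energy there? Where on that stretch does the transition state lie? How far has each of the two forming bonds come at that point? And how high is the barrier?

Two conventions are needed for reading the path. As for energies, barriers are counted from the complex of the two partners; unless something else is named they are given in electronic energy, in the gas phase, at B3LYP-D3(BJ)/def2-SVP. As for the electronic bookkeeping, charges are IAO charges and bond orders are Wiberg bond orders in the IAO basis.

Start at the reactant end and look at the two gaps, from the cyano-bearing carbon to the alkene's methylene end and from the ylide's methylene end to the cyclopropyl-bearing carbon. In the calculation, at 4% of the stretch of the path in which the bonds change the electronic energy at B3LYP-D3(BJ)/def2-SVP in the gas phase is 2.6 kcal/mol above the complex of the two partners, with C3-C1 at 2.76 Å (bond order 0.07), C7-C5 at 2.74 Å (0.08).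

The thing to look at next is the top of the profile, and again the same two gaps with their bond orders. On the location of the top, the transition state comes at 39% of the stretch of the path in which the bonds change. At that place the computed path shows the following state of the molecule: at 39% of the stretch of the path in which the bonds change the electronic energy at B3LYP-D3(BJ)/def2-SVP in the gas phase is 6.7 kcal/mol above the complex of the two partners, with C3-C1 at 2.44 Å (bond order 0.27), C7-C5 at 2.32 Å (0.31). On the question of the two forming bonds at this point, C7-C5 and C3-C1 are about equally far along at the transition state. As for the character of the saddle point, judged by how far the bond changes have come, the transition state is early.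

Is there any pause on the way, or a second act? The computed path says that along the path the bonds change in one stage.

That leaves the height. The optimised saddle point corresponds to a barrier in electronic energy above the complex of the two partners at B3LYP-D3(BJ)/def2-SVP in the gas phase that comes to 6.7 kcal/mol. A single-point energy on the same geometries yields a barrier in electronic energy above the complex of the two partners at ωB97M-V/def2-TZVP//B3LYP-D3(BJ)/def2-SVP in the gas phase that comes to 8.5 kcal/mol.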